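Take the reaction as drawn: `CC(=O)OCCC[C@@H]([C@@]1([C@@H](OC(=O)C)[C@H]2[C@H](OC(=O)[C:1]2=[CH2:5])C=C1C)Cl)C.F[C:8](F)F>>[C@@H]([C@@]1(Cl)C(=C[C@@H]2[C@@H]([C:1]([CH2:5][C:8](F)(F)F)C(O2)=O)[C@@H]1OC(=O)C)C)(CCCOC(C)=O)C`. C5 is a methylene carbon with two hydrogens, joined by a double bond to C1. The substrate holds a five-membered ring that contains one oxygen and one carbonyl carbon. C1 belongs to that ring and is bonded to its carbonyl carbon. C8 carries three fluorine atoms and the unpaired electron. As drawn, the step is an addition of a carbon radical at the unsubstituted end of an alkene that bears a carbonyl group. What must change? C5-C8 forms, and C5-C1 becomes a single bond. Nothing is drawn as breaking. In the product the unpaired electron sits on C1, next to the carbonyl carbon.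

A sceptic wants lengths before any energy. How far apart are the two carbons at the saddle point, and how much has the double bond stretched there? The double bond needs a reference, and the calculation supplies C5-C1 measuring 1.32 Å at the reactant end. Against that stands C5-C1 measuring 1.34 Å at the saddle, and the new bond shows a C5-C8 separation of 2.46 Å at the transition state. What do the same two bonds look like in the structure drawn on the right? The optimised geometry shows C5-C8 of length 1.51 Å in the path's last minimum and C5-C1 measuring 1.48 Å at the path's end.

Now the energies, and their terms need stating: numbers mean gas-phase free energy (298 K and 1 atm, low modes treated after Grimme), measured from the two partners' complex. Both geometries and energies were computed with OrbMol v2 (a neural network potential). How high is the step? The computed answer is a 2.3 kcal/mol barrier. And what is the balance of the whole step? For that the computation gives a -38.9 kcal/mol reaction energy from start to end of the path. A single conformer and arrangement of the partners was followed, and a lower one is not ruled out. The potential approximates ωB97M-V in def2-TZVPD.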